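The bonds to break in `Cc1ccc(-[c:1]2[n:4][n:2][n:7](C)[n:8]2)o1>>Cc1ccc([C:1]#[N+:8][N-:7]C)o1.[N:4]#[N:2]` are C1-N4 and N7-N2. The step drawn here, read from left to right, is a loss of dinitrogen from a 2-substituted tetrazole to a nitrile imine. The reactant is one neutral molecule made of two rings joined by a single bond. One is the tetrazole, a five-membered ring running C1, N4, N2, N7, N8 and back to C1. C1 is its one carbon, and it bears the furan ring through a furan carbon next to the ring oxygen; the furan carbon on the other side of that oxygen bears a methyl group. N7, between N2 and N8, bears a methyl group of its own, and N4, N2 and N8 bear nothing outside the ring. The two breaks cut out the pair N4 and N2, which leaves as free dinitrogen with a triple bond between them. In the open chain on the furan ring, C1 is triply bonded to N8 and N8 is singly bonded to N7. N8 now bears a formal positive charge, and N7 bears a formal negative charge beside its methyl group. The geometries come from B3LYP-D3(BJ)/def2-SVP; the barriers, electronic energies in the gas phase, count from the reactant at its lowest located minimum. At M06-2X/def2-TZVP this step's barrier is 50.2 kcal/mol, at ωB97M-V/def2-TZVP 50.9 kcal/mol: a move by +0.7 kcal/mol. The moves of 274 steps computed alike in its class have the median +1.1 kcal/mol; the middle eight tenths reach from +0.6 kcal/mol to +1.8 kcal/mol: this step lies inside that span. Take the barrier at M06-2X/def2-TZVP of a next step computed alike and add the median of its class; the barrier at ωB97M-V/def2-TZVP should lie within 0.7 kcal/mol of that: it held in eight of ten or more of these steps. By themselves this step's two barriers differ by 0.7 kcal/mol; counting the median in, the sum is 51.3 kcal/mol, the distance 0.4 kcal/mol: within the allowance. This step is itself among the 274 steps counted.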